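`c1ccc(O/[CH:9]=[CH:6]\[CH2:3][O:8][C:5]#[N:7])cc1>>c1ccc(O[C@@H:9]([N:7]=[C:5]=[O:8])[CH:6]=[CH2:3])cc1`

`C1CCC(/[CH:9]=[CH:6]\[CH2:3][O:8][C:5]#[N:7])C1>>C1CCC([C@@H:9]([N:7]=[C:5]=[O:8])[CH:6]=[CH2:3])C1`

The pair shown is made of two reactions of a single class: from left to right as drawn, a [3,3]-sigmatropic rearrangement of an allylic cyanate or thiocyanate to an isocyanate or isothiocyanate each time.

The single change between the two structures is the group on C9: the phenoxy member carries a phenoxy group there, and the cyclopentyl member carries a cyclopentyl group. The phenoxy group is attached to C9 through its oxygen atom, the cyclopentyl group through a ring carbon. The left-hand side of each reaction is an allylic cyanate, with the cyano carbon C5 joined to O8 and O8 joined to the methylene carbon C3. The right-hand side is an allylic isocyanate with a terminal vinyl group. In both reactions the right-hand side has the new bond N7-C9, and the bond O8-C3 is gone. C6-C9 drops to a single bond, while C3-C6 rises to a double bond. C5-O8 rises to a double bond, and N7-C5, a triple bond on the left-hand side, is a double bond on the right-hand side. The changed group sits directly on C9, an atom whose bonds change, on both sides of each reaction. On the left-hand side C9 is a doubly bonded carbon; on the right-hand side it is a stereocentre bearing the changed group, N7, C6 and a hydrogen atom.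

The same structures, those optimised in the gas phase, are used in both media; which member has the lower, that is the more negative, reaction energy is said only for differences above 1.0 kcal/mol; the four reaction energies are electronic energies, computed at B3LYP-D3(BJ)/def2-SVP; one definition serves both members: right-hand side less left-hand side, taken between the reactant and the product, each at its lowest located minimum.

In the gas phase the reaction energy of the phenoxy member is -27.5 kcal/mol and that of the cyclopentyl member -30.2 kcal/mol: the cyclopentyl member is lower in reaction energy by 2.7 kcal/mol.

The phenoxy member has a reaction energy of -25.9 kcal/mol in a conductor-like polarizable continuum model of toluene, the cyclopentyl member one of -28.6 kcal/mol: the cyclopentyl member is lower in reaction energy by 2.7 kcal/mol.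

The difference, the cyclopentyl member's reaction energy less the phenoxy member's, is what a formal exchange would cost or give: the cyclopentyl member's reaction forwards together with the phenoxy member's backwards.

The shifts from the gas phase to the conductor-like model of toluene are +1.6 kcal/mol (the phenoxy member) and +1.6 kcal/mol (the cyclopentyl member): the difference stays at -2.7 kcal/mol, the same to the tenth.

Within the class (205 counted pairs from 147 reactions), the median sizes are 1.5 kcal/mol for the shift of a reaction energy and 0.2 kcal/mol for the change of a difference; in eight pairs out of ten the change stays at 0.5 kcal/mol or less; a lower member is named in the gas phase in 151 pairs; in the conductor-like model of toluene that member stays lower in 143, gives way in none, and the call is too close in 8; this pair was itself counted.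

For a pair of the class that was not counted, estimate the difference in the conductor-like model of toluene by the one in the gas phase; eight times out of ten the two lie within 0.5 kcal/mol; in 143 of the 151 ranked pairs the lower member stays the same; for a single reaction energy the median shift is 1.5 kcal/mol, two times the difference's 0.2 kcal/mol or more; the accuracy of the continuum model is not what these counts test.

In this pair the difference is the same to the tenth at both settings, within the rule's 0.5 kcal/mol; and the cyclopentyl member keeps the lower reaction energy from the gas phase to the conductor-like model of toluene.

How often such an estimate holds was counted on some computed cases of the class; for further cases it may hold less often.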